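`C=N[C:7](=[O:6])[CH:8](O)[CH3:1]`

Two bonds form in this step, C1-C7 and C8-O6, and one bond breaks, C8-C1. In the reactant `C=N[C:7](=[O:6])[CH:8](O)[CH3:1]` the methyl carbon C1 sits on C8, the carbon that also bears the hydroxyl group, and C8 is bonded to the carbonyl carbon C7. In the product `C=N[C:7]1([CH3:1])[O:6][CH:8]1O` the methyl group stands on C7, and the former carbonyl oxygen O6 bridges C7 and C8 in a three-membered ring. C7-O6 drops to a single bond. At the saddle point the reacting atoms form a ring of four atoms.

The second reaction, `N[C:7](=[O:6])[CH:8](O)[CH3:1]>>N[C:7]1([CH3:1])[O:6][CH:8]1O`, has the same set of changing bonds. What is changed is the nitrogen group on C7: a methylideneamino group in one member, an amino group in the other. The varied group is attached directly to an atom that receives a new bond. It is one atom removed from C8 and O6.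

Three questions are open. How high is the barrier in each member? How far has each changing bond come at each saddle point? Where does each step come out in energy?

On conventions, energies are given in electronic energy at B3LYP-D3/TZVP in the gas phase, unless something else is named, and a barrier is counted from the reactant as the data set optimised it on its own. The energies are the RGD1 data set's own, at B3LYP-D3/TZVP; the set assigned each saddle point to its reaction with a trained classifier and reports no path followed from any of them at a DFT level; bond orders and charges are ours, at B3LYP-D3(BJ)/def2-SVP on the data set's geometries. For the barrier, the calculation finds that from the amino member to the methylideneamino member the barrier in electronic energy at B3LYP-D3/TZVP in the gas phase (above the reactant as the data set optimised it on its own) goes down by 18.3 kcal/mol, from 89.5 kcal/mol to 71.2 kcal/mol.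

The saddle points are described through bond orders, and the bond orders are of Wiberg's kind, in the IAO basis, at B3LYP-D3(BJ)/def2-SVP on the data set's geometries. The group stands on C7. The bond to ask about next is C1-C7, set against the other new bond. In the computed structure, at the transition state of the methylideneamino member, C1-C7 is further along than C8-O6. For the other member, C1-C7 is further along than C8-O6 at the transition state of the amino member. The breaking bond is then held against the same ring closure at C8: C8-C1 is further along than C8-O6 at the transition state of the methylideneamino member, and at the transition state of the amino member, C8-O6 is less advanced than C8-C1. On position, the transition state is central in both members. Setting the two saddle points side by side, the two members are about the same in the mean share of their change in bond order that the three forming and breaking bonds have made, the share of its change in bond order that C1-C7 has made, the share of its change in bond order that C8-O6 has made, the share of its change in bond order that C8-C1 has made and the synchronicity, all at the transition state.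

What remains is the energy of the product side. The computed step has a reaction energy of 21.3 kcal/mol in electronic energy at B3LYP-D3/TZVP in the gas phase (between the molecules of the two sides, each as the data set optimised it on its own) for the methylideneamino member. Its counterpart has a reaction energy of 35.5 kcal/mol in electronic energy at B3LYP-D3/TZVP in the gas phase (between the molecules of the two sides, each as the data set optimised it on its own) for the amino member. Side by side, the reaction energy in electronic energy at B3LYP-D3/TZVP in the gas phase (between the molecules of the two sides, each as the data set optimised it on its own) for the amino member, 35.5 kcal/mol, is higher than that for the methylideneamino member, 21.3 kcal/mol.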